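The question is what barrier and what reaction energy the reaction `[H]/N=[CH:8]\[N:2](C)/[C:3](O)=[CH:1]\C>>[H]/N=[CH:8]\[CH:1](C)/[C:3](O)=[N:2]/C` has at each of three levels of theory on one set of geometries.

Read the left side of the reaction. N2 carries three groups: a methyl group, C3, and the imine carbon C8, whose nitrogen bears a hydrogen. C3 carries a hydroxyl group and is double-bonded to C1, and C1 carries a methyl group and one hydrogen. On the right side, C8 sits on C1, N2 keeps its methyl group, and C3 keeps its hydroxyl group. So the imine unit has moved from nitrogen to carbon. C8-C1 forms, N2-C8 breaks, N2-C3 rises to a double bond, and C3-C1 drops to a single bond. At the saddle point, the reacting atoms C8, N2, C3 and C1 form a ring of four atoms.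

The saddle point and the minima on both sides were optimised at B3LYP-D3(BJ)/def2-SVP, in the gas phase. Every other level is a single point on those structures. How high does this saddle point stand at each level? How far apart do the two ends of the path lie? How large are the shifts between levels?

What follows is electronic energy at B3LYP-D3(BJ)/def2-SVP in the gas phase wherever nothing else is named, with each barrier counted from the minimum at the reactant end of the path. The calculation places the saddle point at a 54.0 kcal/mol barrier in electronic energy above the minimum at the reactant end of the path at B3LYP-D3(BJ)/def2-SVP in the gas phase. The single point with the dispersion term left off yields a 53.7 kcal/mol barrier in electronic energy above the minimum at the reactant end of the path at B3LYP/def2-SVP//B3LYP-D3(BJ)/def2-SVP in the gas phase. The single point with another functional and another basis set yields a 54.8 kcal/mol barrier in electronic energy above the minimum at the reactant end of the path at M06-2X/def2-TZVP//B3LYP-D3(BJ)/def2-SVP in the gas phase.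

Now the two ends of the path. The optimised minima have a reaction energy in electronic energy between the minima at the two ends of the path at B3LYP-D3(BJ)/def2-SVP in the gas phase that comes to -1.5 kcal/mol. Without the dispersion term, the single points have a reaction energy in electronic energy between the minima at the two ends of the path at B3LYP/def2-SVP//B3LYP-D3(BJ)/def2-SVP in the gas phase that comes to -2.2 kcal/mol. The remaining single points have a reaction energy in electronic energy between the minima at the two ends of the path at M06-2X/def2-TZVP//B3LYP-D3(BJ)/def2-SVP in the gas phase that comes to -2.2 kcal/mol.

Next come the shifts in the barrier, with the dispersion term as the opening case: at B3LYP-D3(BJ)/def2-SVP, in electronic energy, the D3(BJ) dispersion term moves the barrier, counted from the minimum at the reactant end of the path, by 0.3 kcal/mol, which counts as about the same. For the remaining level, set against B3LYP-D3(BJ)/def2-SVP, M06-2X/def2-TZVP//B3LYP-D3(BJ)/def2-SVP moves the barrier, counted from the minimum at the reactant end of the path, by 0.8 kcal/mol, which counts as about the same, both in electronic energy in the gas phase.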